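In `O=[c:8]1[o:5][c:6](-c2ccc(-c3ccc(F)cc3)o2)[n:7][s:2]1>>O=[C:8]=[O:5].Fc1ccc(-c2ccc([C:6]#[N+:7][S-:2])o2)cc1` two bonds of the ring have to break, C6-O5 and S2-C8, and no new sigma link between separate atoms forms as drawn. As drawn, from left to right, this step is a loss of carbon dioxide from a 1,3,4-oxathiazol-2-one to a nitrile sulfide.

The reactant, `O=[c:8]1[o:5][c:6](-c2ccc(-c3ccc(F)cc3)o2)[n:7][s:2]1`, is built around a five-membered ring of two carbons, one oxygen, one nitrogen and one sulfur, which runs C8, O5, C6, N7, S2 and back to C8. C8 carries an exocyclic oxygen as a carbonyl group, and its two ring neighbours are O5 and S2. C6 stands between O5 and N7, is drawn with a double bond to N7, and bears the one substituent of the ring: a furan ring, attached through a carbon next to the furan oxygen. The second carbon next to that oxygen bears a phenyl ring, with a fluorine atom opposite the furan link. The furan and phenyl rings carry no labels, and both appear unaltered on the two sides of the drawn reaction. N7 and S2 carry no substituent, and the nitrogen-sulfur bond remains on both sides.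

The five-membered ring is gone on the right, and two molecules stand there. C8-O5 rises to a double bond, which gives carbon dioxide, `O=[C:8]=[O:5]`, with C8 bearing two double-bonded oxygens. In `Fc1ccc(-c2ccc([C:6]#[N+:7][S-:2])o2)cc1`, C6-N7 is a triple bond, C6 bears N7 and the furan ring, N7 has a formal positive charge, and S2 is a terminal atom with a formal negative charge.

Counted from the reactant at its lowest located minimum: electronic energies, gas phase, geometries from B3LYP-D3(BJ)/def2-SVP throughout. Between B3LYP-D3(BJ)/def2-SVP and B3LYP-D3(BJ)/def2-TZVP this step's barrier moves by -0.6 kcal/mol: from 35.0 kcal/mol to 34.4 kcal/mol. Eight of ten of the 97 steps of its class computed alike show a move between -0.8 kcal/mol and -0.3 kcal/mol, with a median of -0.6 kcal/mol: this step lies inside that span. A next step of this class computed alike: its barrier at B3LYP-D3(BJ)/def2-SVP plus the class's median, give or take 0.3 kcal/mol, is what to expect at B3LYP-D3(BJ)/def2-TZVP: it held in eight of ten or more of these steps. For this step the sum is 34.4 kcal/mol and the barrier at B3LYP-D3(BJ)/def2-TZVP 34.4 kcal/mol: 0.0 kcal/mol apart, within the allowance. With the geometries unchanged, a better level, ωB97M-V/def2-TZVP, gives this step a barrier of 42.9 kcal/mol.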